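`CC1=C[CH:8]([C-:4]=[NH2+:3])[C:6](=O)N1`

Let us take this case slowly, and you can follow every atom with me. The bonds change in a ring of three atoms: C8, C4 and C6. Look at the reactant, `CC1=C[CH:8]([C-:4]=[NH2+:3])[C:6](=O)N1`. C8 is a ring carbon that carries one hydrogen. It is bonded to the carbonyl carbon C6, which belongs to the same five-membered ring, and it is bonded to C4, which hangs outside that ring. C4 is drawn with a negative formal charge and a double bond to N3, and N3 carries the positive formal charge.

Now look at the product, `Cc1c[cH:8][c:4]([NH2:3])[c:6](=O)[nH]1`. What is different? The ring has six members, and C4 is one of them. It stands between C8 and C6 and bears N3 as an amino group. So the carbonyl carbon has moved from one neighbour to the next. C6-C4 forms. C6-C8 breaks. The formal charges on C4 and N3 are gone in the drawn product. The whole reaction is `CC1=C[CH:8]([C-:4]=[NH2+:3])[C:6](=O)N1>>Cc1c[cH:8][c:4]([NH2:3])[c:6](=O)[nH]1`.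

That leaves you with questions that the drawings do not settle. Where on the path does the transition state lie? Do the bond changes come in one stage or in several? How high is the climb?

Before you read any point of the path, two conventions. For the bonds, bond orders are Wiberg bond orders in the IAO basis. For the energies, energies are given in electronic energy at B3LYP-D3(BJ)/def2-SVP in the gas phase, unless something else is named, and a barrier is counted from the minimum at the reactant end of the path.

Start at the reactant end and keep your eye on C6 and its two partners, C4 and C8. How long are the two bonds to C6, and what does the energy say there? The calculation gives a point to look at: 27% into the stretch of the path in which the bonds change, the electronic energy at B3LYP-D3(BJ)/def2-SVP in the gas phase stands at 21.1 kcal/mol above the minimum at the reactant end of the path; C6-C4 is 1.94 Å long (bond order 0.27), C6-C8 is 1.68 Å long (0.73).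

Where is the top? In the calculation, the transition state comes at 42% of the stretch of the path in which the bonds change. And what kind of transition state is that? Here, judged by how far the bond changes have come, the transition state is central.

How many stages are there? The calculation finds that along the path the bonds change in one stage. You can also ask for each bond where its own midpoint lies. For the new bond, C6-C4 is half changed at 44% of the stretch of the path in which the bonds change. For the old bond, C6-C8 is half changed at 48% of that stretch.

Now walk on past the top toward the product end and look at the same two distances again. Which carbon holds C6 there, and what has become of the energy? According to the calculation, 77% into the stretch of the path in which the bonds change, the electronic energy at B3LYP-D3(BJ)/def2-SVP in the gas phase stands at 0.6 kcal/mol above the minimum at the reactant end of the path; C6-C4 is 1.56 Å long (bond order 0.93), C6-C8 is 2.06 Å long (0.16).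

One question is left: how high is the climb? For the path itself the calculation gives a 25.6 kcal/mol barrier in electronic energy above the minimum at the reactant end of the path at B3LYP-D3(BJ)/def2-SVP in the gas phase. With single-point energies on the same geometries it gives a 27.7 kcal/mol barrier in electronic energy above the minimum at the reactant end of the path at ωB97M-V/def2-TZVP//B3LYP-D3(BJ)/def2-SVP in the gas phase.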